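Let us put the step on the board and read it slowly: `CC(C)C[C:7](/[CH:2]=[CH:3]\[CH:6]=[CH2:1])=[C:9]=O>>CC(C)C[C:7]1=[CH:2][CH:3]=[CH:6][CH2:1][C:9]1=O`. We take the left side to begin with. C9 is the ketene carbon: it carries the oxygen, it is doubly bonded to C7, and no other group sits on it. C7 carries the isobutyl group and, through a single bond, the chain that runs on to C2, C3, C6 and C1. C2, C3 and C6 bear one hydrogen each, and C1 is a methylene end with two. C2 and C3 share a double bond drawn cis, and C6 and C1 share the other double bond of the chain. Which atoms are to be joined? C9 and C1, the two ends of a chain of six carbons. On the right we find a six-membered ring that holds a ketone, with the isobutyl group on the ring carbon next to the carbonyl.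

Now the bookkeeping of the bonds. C9-C1 forms, and it is the one new bond. C7-C2 rises to a double bond. C3-C6 rises to a double bond. C9-C7 drops to a single bond, C2-C3 drops to a single bond, and C6-C1 drops to a single bond.

The step drawn here, read from left to right, is a six-electron ring closure of a dienylketene to a cyclohexa-2,4-dienone.

What would one expect from these structures alone? The forecaster reasoned that the ketene carbon would be an exceptionally good partner for C1. The forecaster argued that the in-plane system at C9 would let C1 approach with no severe twisting. The forecaster assumed that the drawn cis geometry would let the two ends meet with little reorganization. A barrier below that of a carbocyclic hexatriene closure was therefore expected. The forecaster reasoned that a strongly exothermic closure with a long forming bond would have an early transition state. That saddle should look like the open dienylketene. The forecaster pictured the new bond and the shift of the pi system as one concerted motion, so the path should run in one stage.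

Now we walk the path from the reactant end, and we need our conventions on the board. Unless something else is named, an energy here is an electronic energy at B3LYP-D3(BJ)/def2-SVP in the gas phase, and a barrier is counted from the minimum at the reactant end of the path. For the bonds we keep to one measure: bond orders are Wiberg bond orders in the IAO basis.

Our opening question is where the saddle sits along the path. The transition state lies at 39% of the stretch of the path in which the bonds change. What is there to look at in the molecule at that spot? We look at C9-C1, the new bond, and at the energy: 39% into the stretch of the path in which the bonds change, the electronic energy at B3LYP-D3(BJ)/def2-SVP in the gas phase stands at 6.9 kcal/mol above the minimum at the reactant end of the path; C9-C1 is 2.26 Å long (bond order 0.26). The blind forecast that the transition state would be early holds: judged by how far the bond changes have come, the transition state is early.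

How high is that saddle? The climb comes out as a barrier in electronic energy above the minimum at the reactant end of the path at B3LYP-D3(BJ)/def2-SVP in the gas phase that comes to 6.9 kcal/mol. Right beside it we write a barrier in electronic energy above the minimum at the reactant end of the path at ωB97M-V/def2-TZVP//B3LYP-D3(BJ)/def2-SVP in the gas phase that comes to 10.0 kcal/mol. On the height of the barrier, the blind forecast of 12.0 kcal/mol for the barrier in electronic energy above the minimum at the reactant end of the path at B3LYP-D3(BJ)/def2-SVP in the gas phase came out 5.1 kcal/mol too high.

Then we move past the saddle and stay with C9-C1 and the energy there: 72% into the stretch of the path in which the bonds change, the electronic energy at B3LYP-D3(BJ)/def2-SVP in the gas phase stands at 6.6 kcal/mol below the minimum at the reactant end of the path; C9-C1 is 1.89 Å long (bond order 0.73). The point at 72% of that stretch is not the path's end: its energy stands 26.3 kcal/mol above the minimum at the product end of the path. For the whole path, the calculation gives a reaction energy in electronic energy between the minima at the two ends of the path at B3LYP-D3(BJ)/def2-SVP in the gas phase that comes to -32.9 kcal/mol. And how does the path run as a whole? The blind forecast that the path would run in one stage holds: the path has a single stage.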